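Which bonds are new and which are gone when the open-chain molecule on the left closes to the ring on the right, and what sits at the reacting atoms?

In `C[C:1](/[CH:6]=[N:2]/c1ccc(-c2ccoc2)cc1)=[N+:4]=[N-:9]`, C1 carries a methyl group and the diazo unit, whose two nitrogens are N4, bonded to C1, and N9, at the open end of the unit; next to C1 stands C6, which carries one hydrogen and is double-bonded to N2, and N2 carries a benzene ring with a furan ring at its para position. The right-hand side is `C[c:1]1[cH:6][n:2](-c2ccc(-c3ccoc3)cc2)[n:9][n:4]1`. The step drawn here, read from left to right, is a ring closure of an alpha-diazoimine to a 1,2,3-triazole.

The left-hand molecule is an open chain with two formal charges, a positive one on N4 and a negative one on N9. The right-hand molecule has no formal charges. Its new ring has five atoms, three of them nitrogen and two of them carbon. The one new bond is N2-N9, which joins the open end of the diazo unit to the imine nitrogen and closes the ring. No link between two atoms is gone; what is lost on the way across is double-bond character between certain partners. Written with localised double bonds, the ring shows the change: N2-C6 and C1-N4 each drop to a single bond, and C6-C1 rises to a double bond. On the product side, N2 has three neighbours: C6, N9 and a carbon of the benzene ring. N9 has two neighbours, N2 and N4, and bears no substituent. C6 bears the one hydrogen of the new ring.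

The two levels differ in how the energy is computed, not in the structures: the geometries are those of B3LYP-D3(BJ)/def2-SVP; all energies are electronic energies in the gas phase; reaction energies are differences between the minima at the two ends of the path. The reaction energy of this step is -21.0 kcal/mol at B3LYP-D3(BJ)/def2-SVP, -26.2 kcal/mol at ωB97M-V/def2-TZVP; the shift is -5.2 kcal/mol. For this class (38 counted steps), shifts run from -5.4 kcal/mol to -4.7 kcal/mol in eight cases of ten, with a median of -5.1 kcal/mol; this step is among those counted and lies inside that span. On a further step of the class, the reaction energy at ωB97M-V/def2-TZVP is estimated as the one at B3LYP-D3(BJ)/def2-SVP less 5.1 kcal/mol, give or take 0.4 kcal/mol (how far that span reaches from its median); the margin is on the shift between the two levels alone, not on how accurate either level is. Applied to this step, the rule turns -21.0 kcal/mol into -26.1 kcal/mol (less 5.1 kcal/mol); at ωB97M-V/def2-TZVP the calculation gives -26.2 kcal/mol, a gap of 0.1 kcal/mol, inside the margin.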